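Here is today's problem. Take the step `[H]/N=[CH:7]/CCC[CH:9]=[O:6]>>[H]/N=[C:7]1/CCC[CH2:9][O:6]1`, in which an open chain with an imine at one terminus and an aldehyde at the other becomes a ring. How high is the barrier, and which of the two bonds at C7, the one to H7 or the one to O6, has changed further at the transition state? For the convention, energies are given in electronic energy with zero-point energy at B97-D3/def2-mSVP in the gas phase, unless something else is named, and a barrier is counted from the reactant as the data set optimised it. The energies at B97-D3/def2-mSVP are those of the data set of Grambow, Pattanaik and Green; the set checked that the motion of the imaginary mode fits the bonds that change and reports no path followed down from the saddle point; bond orders, charges and any energy named at B3LYP-D3(BJ)/def2-SVP are ours, on the data set's geometries. The data set lists this step in the opposite direction: the side told here as the reactant is the one that it lists as the product, and the barrier told here is counted from the data set's own energies of the saddle point and of that side.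

Now the solution, and you begin with the drawings alone. What does the reactant `[H]/N=[CH:7]/CCC[CH:9]=[O:6]` hold? C7 is the imine carbon and it bears H7. Three methylene groups further on sits C9, the aldehyde carbon, doubly bonded to O6. What does the product `[H]/N=[C:7]1/CCC[CH2:9][O:6]1` hold? A ring of six atoms, in which O6 sits between C9 and C7, and the imine nitrogen stands outside the ring on C7. The former H7 is now on C9. So you can write the list at once: C7-H7 breaks, C9-H7 forms, C7-O6 forms, and C9-O6 drops to a single bond. The four reacting atoms, C7, H7, C9 and O6, form a ring of four atoms at the transition state.

What would you guess for the barrier from the structures alone? A forecaster who saw only the structures reasoned that the hydride shift should fix the height of the barrier. It reasoned that such a shift in a neutral molecule, with nothing to activate it, would demand rehybridisation at both carbons. It thought that positive character would build up at C7, which the nitrogen lone pair could only partly stabilise. It also expected the attack of the carbonyl oxygen on C7 to give no real help. For the geometry, the forecaster pictured the hydride as partly handed over, with C7-H7 stretched accordingly. It reasoned that O6 would commit only once C7 had turned positive, so that C7-O6 should remain long.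

How high is the climb? The calculation gives a barrier of 58.2 kcal/mol in electronic energy with zero-point energy at B97-D3/def2-mSVP in the gas phase (above the reactant as the data set optimised it). On the barrier: the blind forecast of 38.0 kcal/mol for the barrier in electronic energy with zero-point energy at B97-D3/def2-mSVP in the gas phase (above the reactant as the data set optimised it) was 20.2 kcal/mol too low. For the two sides of the step the calculation gives a reaction energy in electronic energy with zero-point energy at B97-D3/def2-mSVP in the gas phase (between the two sides as the data set optimised them) that comes to -11.6 kcal/mol. The way back then has a 69.8 kcal/mol reverse barrier in electronic energy with zero-point energy at B97-D3/def2-mSVP in the gas phase (above the product as the data set optimised it).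

Where do the atoms stand at the saddle point? The calculation gives 1.49 Å for C7-H7 and 1.31 Å for C9-H7 and 2.07 Å for C7-O6 at the transition state. For reference, the calculation gives a C7-H7 distance of 1.10 Å in the reactant as the data set optimised it. The closed ring shows a C7-O6 distance of 1.38 Å in the product as the data set optimised it. On the breaking bond: the blind forecast of 1.38 Å for C7-H7 at the transition state was 0.11 Å too short, which counts as a hit. On the ring-closing bond: the forecast of 1.98 Å for C7-O6 was 0.09 Å too short, which counts as a hit.

Lengths of different kinds of bond are awkward to set against each other, and you want a common scale. A word on that scale: by bond order is meant the Wiberg bond order in the IAO basis, by charge the IAO charge, at B3LYP-D3(BJ)/def2-SVP on the data set's geometries. The calculation gives a bond order of 0.31 for C7-H7 at the transition state and a bond order of 0.28 for C7-O6. On how far each has come: C7-H7 stands at 68% of its change in bond order, and C7-O6 stands at 27% of its change in bond order. That answers the second question of the problem: C7-H7 is further along than C7-O6 at the transition state. For the new bond to hydrogen, C9-H7 stands at 55% of its change in bond order at the transition state. What of the old carbonyl? The calculation gives a bond order of 1.22 for C9-O6.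

And does charge gather on C7 and O6? The calculation gives C7 with a charge of 0.06 e in the reactant as the data set optimised it and O6 with a charge of -0.38 e. At the saddle point it gives C7 with a charge of 0.32 e at the transition state and O6 with a charge of -0.61 e.

In short: a barrier of 58.2 kcal/mol in electronic energy with zero-point energy at B97-D3/def2-mSVP in the gas phase (above the reactant as the data set optimised it); C7-H7 further along than C7-O6 at the transition state.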